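What a forecaster had in this case was narrow. It saw the two structures, the bonds that change, the level of theory, the medium and the question asked, and it saw no number from any calculation: no energy, no length, no bond order. The reaction as drawn is `[CH2:4]=[NH+:9][CH2-:6].Fc1c(F)c(F)c(C[C:3]#[CH:8])c(F)c1F>>Fc1c(F)c(F)c(C[C:3]2=[CH:8][CH2:4][NH:9][CH2:6]2)c(F)c1F`. As drawn, from left to right, this step is a 1,3-dipolar cycloaddition of an azomethine ylide to an alkyne. Partner A is `[CH2:4]=[NH+:9][CH2-:6]`, which bears C4, C6 and N9, and partner B is `[CH:8]#[C:3]Cc1c(F)c(F)c(F)c(F)c1F`, which bears C3 and C8.

Reading the labels, partner A is a chain of three heavy atoms, C4, N9 and C6, with a hydrogen on the nitrogen, a positive formal charge on N9 and a negative formal charge on C6. C4 is drawn double-bonded to N9, and N9 is joined to C6 by a single bond. Partner B is a terminal alkyne: C8 carries a hydrogen, and C3 carries a methylene link to a pentafluorophenyl ring. In the product C4 is bonded to C8 and C6 to C3, so a five-membered ring closes through C3, C8, C4, N9 and C6. Two bonds form, C4-C8 and C6-C3. C4-N9 drops to a single bond, and the link between C3 and C8, drawn triple in partner B, is drawn double in the ring.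

The forecaster reasoned that a dipole with no substituents on its ends would be extremely reactive. It thought that the intrinsic barrier should be low. Some loss of residual motion should add to the climb from the complex, but the forecaster thought the low intrinsic barrier would dominate. The forecaster judged the step strongly exothermic, because two sigma bonds would replace an alkyne pi bond and the delocalized ylide. It concluded that the transition state should lie early on the path, with both forming bonds still long. The forecaster pictured the group on C3 as the source of an uneven approach. C4 should reach the open terminal carbon C8 sooner, and C6 should bond to the substituted carbon C3 more slowly. The forecaster expected C4-C8 to be the shorter of the two at the transition state. It guessed one activation free energy and one distance for each forming bond.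

The geometry of the transition state comes first. The optimised structure has C4-C8 measuring 2.54 Å at the transition state. The forecast of 2.20 Å for C4-C8 came out 0.34 Å too short. For the bond to C3, the structure has C6-C3 measuring 2.53 Å. The forecast of 2.38 Å for C6-C3 came out 0.15 Å too short, which counts as a hit. The path closes with C4-C8 measuring 1.51 Å at the product end of the path and C6-C3 measuring 1.52 Å.

To follow the bonding, the bond orders are of Wiberg's kind, in the IAO basis and the charges are IAO charges, at B3LYP-D3(BJ)/def2-SVP. On this scale the transition state has a bond order of 0.20 for C4-C8 at the transition state and a bond order of 0.19 for C6-C3. Of the bonds already present, the structure keeps a bond order of 1.37 for C4-N9 and a bond order of 1.36 for N9-C6, along with a bond order of 2.67 for C8-C3. C4-C8 has covered 17% of the way to its product bond order, and C6-C3 has covered 16% of the way to its product bond order. On average the two forming bonds stand at 17% of their change in bond order. The blind forecast that the transition state would be early holds: this is an early transition state. As for the timing of the two forming bonds, C4-C8 and C6-C3 are about equally far along at the transition state, and along the path C4-C8 and C6-C3 change together. Along the path the bonds change in one stage.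

Turning to the two partners, partner A has given up 0.13 e of charge at the transition state, and partner B has taken up 0.13 e of charge at the transition state. Their frontier orbitals place the HOMO of partner A at -4.3 eV at B3LYP-D3(BJ)/def2-SVP and the LUMO of partner B at -1.1 eV at B3LYP-D3(BJ)/def2-SVP. The other pairing has the HOMO of partner B at -7.3 eV at B3LYP-D3(BJ)/def2-SVP and the LUMO of partner A at 0.1 eV at B3LYP-D3(BJ)/def2-SVP. The gap from the HOMO of partner A to the LUMO of partner B at B3LYP-D3(BJ)/def2-SVP, 3.2 eV, is smaller than the gap from the HOMO of partner B to the LUMO of partner A at B3LYP-D3(BJ)/def2-SVP, 7.4 eV.

The energies remain. Unless the sentence names something else, read every energy as free energy (harmonic, 1 atm) at PBE0-D3(BJ)/def2-TZVP on geometries from B3LYP-D3(BJ)/def2-SVP in the gas phase and every barrier as measured from the complex of the two partners. The reshaping of the partners is a separate matter: the electronic distortion energy of partner B at B3LYP-D3(BJ)/def2-SVP in the gas phase, 5.3 kcal/mol, is larger than that of partner A, 3.9 kcal/mol. Next to these costs stands an electronic interaction energy of -11.1 kcal/mol between the two distorted partners at the transition state at B3LYP-D3(BJ)/def2-SVP in the gas phase. The step as a whole comes with a reaction energy of -80.1 kcal/mol at PBE0-D3(BJ)/def2-TZVP//B3LYP-D3(BJ)/def2-SVP in the gas phase, in free energy (harmonic, 1 atm), between the minima at the two ends of the path. The barrier itself is the last question. Level after level on the same structures (the saddle point and the minima on both sides, from B3LYP-D3(BJ)/def2-SVP), the barrier in free energy (harmonic, 1 atm) above the complex of the two partners in the gas phase reads 5.5 kcal/mol at B3LYP-D3(BJ)/def2-SVP, 6.2 kcal/mol at B3LYP-D3(BJ)/def2-TZVP, 5.4 kcal/mol at M06-2X/6-31G(d), 6.8 kcal/mol at M06-2X/def2-TZVP and 4.9 kcal/mol at PBE0-D3(BJ)/def2-TZVP. The blind forecast of 15.0 kcal/mol for the barrier in free energy (harmonic, 1 atm) above the complex of the two partners at PBE0-D3(BJ)/def2-TZVP//B3LYP-D3(BJ)/def2-SVP in the gas phase came out 10.1 kcal/mol too high.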